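`O=[C:1]1[O:6][C@H:9]2[CH:3]=[CH:5][C@:10]1(F)[C:2](c1ccco1)=[CH:8]2>>O=[C:1]=[O:6].F[c:10]1[cH:5][cH:3][cH:9][cH:8][c:2]1-c1ccco1`

`O=[C:1]1[O:6][C@@H:9]2[CH:3]=[CH:5][C@@:10]1(Cl)[C:2](c1ccco1)=[CH:8]2>>O=[C:1]=[O:6].Cl[c:10]1[cH:5][cH:3][cH:9][cH:8][c:2]1-c1ccco1`

Taken from left to right as drawn, the one reaction is a retro-Diels-Alder loss of carbon dioxide from the bicyclic adduct of a 2-pyrone and an alkyne and so is the other.

The fluoro member and the chloro member share one skeleton and one change of bonds. On the left-hand side of each stands a single bicyclic molecule in which the bridgehead atoms C9 and C10 are linked by three two-atom bridges. One bridge consists of O6, bonded to C9, and the carbonyl carbon C1, bonded to C10. The second runs through C3 and C5 and holds the double bond C5-C3. The third runs through C8 and C2 and holds the double bond C2-C8, and C2 carries a furan ring. On the right-hand side of each stand two molecules: carbon dioxide, which contains C1 and O6, and a benzene ring built from the six carbons C10, C5, C3, C9, C8 and C2. Two bonds of the left-hand side are gone: C10-C1 and C9-O6. No two atoms are joined on the right-hand side that were unconnected on the left, but C1-O6 rises to a double bond. The one group that changes is the halogen on C10: fluorine in the fluoro member, chlorine in the chloro member. On the left-hand side it sits on the bridgehead C10, directly on an atom of the breaking bond C10-C1. On the right-hand side it sits on the ring carbon C10, next to C2 and its furan ring.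

What is compared throughout is the reaction energy at B3LYP-D3(BJ)/def2-SVP in the gas phase; structures are not part of the comparison: reactants and products are those of B3LYP-D3(BJ)/def2-SVP, and so are the harmonic frequencies; a difference of 1.0 kcal/mol or less is too close to call; above that, the lower reaction energy is the more negative or less positive one; a reaction energy is, for both members, the difference between the separate, relaxed molecules of the two sides, left-hand side subtracted from right-hand side; each free energy is that of ideal gases at 1 atm and 298.15 K; where one molecule becomes two, vibration is traded for the free motion of a further molecule, and the entropy so gained puts the reaction energy in free energy below the electronic one.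

The reaction energies in electronic energy are -50.8 kcal/mol (the fluoro member) and -51.8 kcal/mol (the chloro member); the two differ by 1.0 kcal/mol: too close to call.

Taken in free energy, the reaction energy is -63.9 kcal/mol in the fluoro member's case and -65.5 kcal/mol in the chloro member's: the chloro member is lower in reaction energy by 1.6 kcal/mol.

The difference, the chloro member's reaction energy less the fluoro member's, is itself a reaction energy: that of a formal exchange, the chloro member's reaction run forwards and the fluoro member's run backwards.

On going from electronic energy to free energy the reaction energy of the fluoro member shifts by -13.1 kcal/mol, the one of the chloro member by -13.7 kcal/mol: the difference goes from -1.0 kcal/mol to -1.6 kcal/mol, a change of 0.6 kcal/mol.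

For 326 pairs from 245 reactions of the class, the median sizes are 13.4 kcal/mol for the shift of a reaction energy and 0.4 kcal/mol for the change of a difference; in eight pairs out of ten the change stays at 0.8 kcal/mol or less; a lower member can be named in electronic energy in 247 pairs: in free energy the same member is lower in 213, the other in none, and the call is too close in 34; this pair was itself counted.

For one more pair from the class, estimate the difference in free energy by the one in electronic energy; eight times out of ten the two lie within 0.8 kcal/mol; the ranking is kept in 213 of 247 ranked pairs; one reaction energy alone shifts by 13.4 kcal/mol in the median, at least double the 0.4 kcal/mol of a difference; the accuracy of the harmonic treatment is not what these counts test.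

Held against that rule, this pair's difference changes by 0.6 kcal/mol, within the rule's 0.8 kcal/mol; no ranking can be given in electronic energy; in free energy the chloro member is the lower.

How often such an estimate holds was counted on some computed cases of the class; for further cases it may hold less often.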